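Which way round does `C=C[C:5]#[N+:2][O-:9]` add across the ring double bond of `COC(=O)[C:1]1=[CH:4]CCC1=O`?

Two new bonds have to form, and there are two ways of pairing the atoms: either C5-C4 and O9-C1, or C5-C1 and O9-C4. Look at the labelled structures to see where these atoms stand. In `C=C[C:5]#[N+:2][O-:9]` the atoms C5, N2 and O9 make a chain, with a vinyl group on C5, a formal positive charge on N2 and a formal negative charge on O9. In `COC(=O)[C:1]1=[CH:4]CCC1=O` the double bond joins C1 and C4 in a ring of five atoms. C1 carries the methoxycarbonyl group and is bonded to the ketone carbon of the ring, while C4 carries one hydrogen.

Some changes are common to both pairings. C5-N2 drops to a double bond, C4-C1 drops to a single bond, and no bond breaks outright. The two ends of the chain close onto C1 and C4, so a new ring of five atoms appears, holding C5, N2, O9, C1 and C4, and it shares C1-C4 with the old ring.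

The products differ in what is attached to the carbon bearing the methoxycarbonyl group. In `C=C[C:5]1=[N:2][O:9][C@@:1]2(C(=O)OC)C(=O)CC[C@@H:4]12` that carbon, C1, is bonded to O9: this is the methoxycarbonyl-bearing carbon at oxygen path. In `C=C[C:5]1=[N:2][O:9][C@@H:4]2CCC(=O)[C@:1]12C(=O)OC` C1 is bonded to C5: this is the methoxycarbonyl-bearing carbon at carbon path.

That leaves two open questions. What do the new bonds look like at each transition state? And how high is each barrier? In the calculation, both transition states have a carbonyl group s-cis to the reacting double bond beside it, with the reacting atoms in a ring of five atoms.

Take the oxygen path. The saddle point shows C5-C4 at 2.10 Å and O9-C1 at 2.41 Å at the transition state of the methoxycarbonyl-bearing carbon at oxygen path. To follow each bond's progress we need a bond order, and the bond orders are of Wiberg's kind, in the IAO basis, at B3LYP-D3(BJ)/def2-SVP. On that measure, C5-C4 has covered 36% of the way to its product bond order at the transition state of the methoxycarbonyl-bearing carbon at oxygen path, and O9-C1 has covered 18% of the way to its product bond order.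

Turn now to the other pairing. The optimised structure of the carbon path has C5-C1 at 2.24 Å and O9-C4 at 2.10 Å at the transition state of the methoxycarbonyl-bearing carbon at carbon path. In this structure, C5-C1 has covered 27% of the way to its product bond order, and O9-C4 has covered 35% of the way to its product bond order.

Now for the energies. For everything that comes next, the level is ωB97M-V/def2-TZVP//B3LYP-D3(BJ)/def2-SVP in the gas phase and the energies are given in electronic energy, unless something else is named; a barrier is counted from the separated molecules. How high does each transition state stand? In the calculation, from the methoxycarbonyl-bearing carbon at oxygen path to the methoxycarbonyl-bearing carbon at carbon path the barrier in electronic energy above the separated molecules at ωB97M-V/def2-TZVP//B3LYP-D3(BJ)/def2-SVP in the gas phase goes down by 3.5 kcal/mol, from 11.4 kcal/mol to 7.9 kcal/mol. Back to your question: the methoxycarbonyl-bearing carbon at carbon path is favoured over the methoxycarbonyl-bearing carbon at oxygen path, of the paths computed.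

What sets the two transition states apart? Start with their position along the path: the transition state is early in both paths. Then look inside the oxygen path and ask which new bond has come further. There, C5-C4 is further along than O9-C1 at the transition state of the methoxycarbonyl-bearing carbon at oxygen path.

And what about the two products, `C=CC1=NO[C@@]2(C(=O)OC)C(=O)CC[C@@H]12` and `C=CC1=NO[C@@H]2CCC(=O)[C@]12C(=O)OC`? The reaction energy in electronic energy between the separate, relaxed molecules of the two sides at ωB97M-V/def2-TZVP//B3LYP-D3(BJ)/def2-SVP in the gas phase on the methoxycarbonyl-bearing carbon at carbon path, -46.1 kcal/mol, is lower than that on the methoxycarbonyl-bearing carbon at oxygen path, -43.9 kcal/mol.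

One more look at the barriers, this time at the level used for the geometries: the barrier in electronic energy above the separated molecules at B3LYP-D3(BJ)/def2-SVP in the gas phase on the methoxycarbonyl-bearing carbon at carbon path, 3.5 kcal/mol, is lower than that on the methoxycarbonyl-bearing carbon at oxygen path, 5.7 kcal/mol.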